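I start with the drawing, and I take the cyclopropyl member as my model: `C=C[C:8]#[N+:7][O-:1].C[C:9](C1CC1)=[S:4]>>C=C[C:8]1=[N:7][O:1][C@@:9](C)(C2CC2)[S:4]1`. One partner is the nitrile oxide `C=C[C:8]#[N+:7][O-:1]`, the same molecule in all four members. A vinyl group sits on C8. C8 is bound to N7, and N7 is bound to O1. The other partner is a thioketone. S4 is double-bonded to C9, and C9 carries a methyl group in every member. The second group on C9 is the one that varies. It sits directly on a reacting atom.

Now the bonds, which all four members share. C8-S4 forms. O1-C9 forms. S4-C9 drops to a single bond, and C8-N7 drops from a triple to a double bond. C8, N7, O1, C9 and S4 make up a ring of five atoms at the transition state. The product `C=C[C:8]1=[N:7][O:1][C@@:9](C)(C2CC2)[S:4]1` carries that ring, with the vinyl group on C8 and both groups on C9.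

What differs? I read the four thioketones in turn: `C[C:9](=[S:4])C1CC1`, `CC[C:9](C)=[S:4]`, `COC[C:9](C)=[S:4]` and `C[C:9](=[S:4])c1ncco1`. That is cyclopropyl, ethyl, methoxymethyl, oxazol-2-yl. The ethyl and methoxymethyl members have an open chain on C9. In both, a methylene carbon is the atom attached to C9. The methoxymethyl chain has an ether oxygen next to that methylene carbon. The cyclopropyl and oxazol-2-yl members have a ring on C9. The cyclopropyl ring has three carbons. The oxazol-2-yl ring has five atoms. Its point of attachment stands between its nitrogen and its oxygen. I commit to two pairs as drawn: chains and rings.

How high is each barrier, and does anything else change along with it? I need energies now. Energies are given in electronic energy at ωB97M-V/def2-TZVP//B3LYP-D3(BJ)/def2-SVP in the gas phase, unless something else is named, and a barrier is counted from the separated molecules. How high is the climb in each member? In rising order of the barrier in electronic energy above the separated molecules at ωB97M-V/def2-TZVP//B3LYP-D3(BJ)/def2-SVP in the gas phase: the ethyl member, 3.2 kcal/mol, and the methoxymethyl member, 3.3 kcal/mol, about the same; the cyclopropyl member, 4.6 kcal/mol, and the oxazol-2-yl member, 4.6 kcal/mol, about the same. The four barriers stretch over a range of 1.4 kcal/mol between the lowest and the highest value of the barrier in electronic energy above the separated molecules at ωB97M-V/def2-TZVP//B3LYP-D3(BJ)/def2-SVP in the gas phase in the series.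

Next I look inside the transition states. Charges are IAO charges and bond orders are Wiberg bond orders in the IAO basis, at B3LYP-D3(BJ)/def2-SVP. Where do they sit on the path? The transition state is early in all four members.

How evenly do the two new bonds change? I take the chains and the cyclopropyl member here. The calculation finds a synchronicity of 0.90 at the transition state of the cyclopropyl member and a synchronicity of 0.95 at the transition state of the ethyl member. Beside them stand a synchronicity of 0.95 at the transition state of the methoxymethyl member and a synchronicity of 0.75 at the transition state of the oxazol-2-yl member. One member can be read bond against bond. At the transition state of the methoxymethyl member, C8-S4 and O1-C9 are about equally far along.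

Now the charge on C9, the atom that bears the varied group. In rising order of the charge on C9 at the transition state: the oxazol-2-yl member, -0.06 e; the methoxymethyl member, -0.02 e; the cyclopropyl member, 0.01 e, and the ethyl member, 0.01 e, about the same. Does that charge go along with the barrier? Among the four members, in two of the three pairs that differ in both, the lower barrier in electronic energy above the separated molecules at ωB97M-V/def2-TZVP//B3LYP-D3(BJ)/def2-SVP in the gas phase goes with the more positive charge on C9 at the transition state, in the other one with the more negative: the two do not go one way together; in one further pair the barrier differs though that charge does not.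

Now the charge on S4. In rising order of the charge on S4 at the transition state: the cyclopropyl member, -0.12 e, and the ethyl member, -0.12 e, and the methoxymethyl member, -0.11 e, about the same; the oxazol-2-yl member, -0.02 e.

I turn to the geometry of the new bond at S4. How long is C8-S4 in each member? In rising order of the length of C8-S4 at the transition state: the oxazol-2-yl member, 2.39 Å; the cyclopropyl member, 2.45 Å; the ethyl member, 2.49 Å, and the methoxymethyl member, 2.49 Å, about the same. Does the barrier go along with that distance? Among the four members, in every pair that differs in both, the lower barrier in electronic energy above the separated molecules at ωB97M-V/def2-TZVP//B3LYP-D3(BJ)/def2-SVP in the gas phase goes with the longer C8-S4 distance at the transition state.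

Now the reaction energies. In rising order of the reaction energy in electronic energy between the separate, relaxed molecules of the two sides at ωB97M-V/def2-TZVP//B3LYP-D3(BJ)/def2-SVP in the gas phase: the ethyl member, -49.6 kcal/mol, and the methoxymethyl member, -49.6 kcal/mol, about the same; the cyclopropyl member, -45.6 kcal/mol, and the oxazol-2-yl member, -44.9 kcal/mol, about the same. Does the reaction energy go along with the barrier here? Among the four members, in every pair that differs in both, the lower barrier in electronic energy above the separated molecules at ωB97M-V/def2-TZVP//B3LYP-D3(BJ)/def2-SVP in the gas phase goes with the lower reaction energy between the separate, relaxed molecules of the two sides.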